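Start with what sits on the reacting atoms, straight from the drawing: `COC(=O)[N:4]=[N+:8]=[N-:3].FC(F)(F)C[C:9]#[CH:6]>>COC(=O)[n:4]1[n:8][n:3][cH:6][c:9]1CC(F)(F)F`. As drawn, from left to right, this step is a 1,3-dipolar cycloaddition of an azide to an alkyne. On the azide, N4 carries the methoxycarbonyl group, N8 is the central nitrogen of the chain with the formal plus charge, and N3 is the bare end of the chain with the formal minus charge. On the alkyne, C6 is the terminal carbon and bears a hydrogen. C9 is the inner alkyne carbon and bears a methylene, and that methylene carries a trifluoromethyl group. Two bonds form: N4-C9 links the substituted end of the azide to the substituted alkyne carbon, and N3-C6 links the bare end of the azide to the hydrogen-bearing carbon. The product is a five-membered triazole, with N4, N8 and N3 in a row and C6 and C9 as its two carbons. The methoxycarbonyl group and the fluorinated side chain stand on neighbouring ring atoms there. A barrier is counted from the separated molecules; one level serves throughout, B3LYP-D3(BJ)/def2-SVP, and the energies are electronic; the structures are the gas-phase ones throughout, and a solvent model is laid on them in single-point calculations. This step has a barrier of 15.6 kcal/mol in a conductor-like polarizable continuum model of acetonitrile and one of 14.4 kcal/mol in the SMD (solvation model based on density) continuum model of acetonitrile, and the shift is -1.2 kcal/mol. With 465 steps of this class counted, this change of model moves the barrier by -1.1 kcal/mol in the median; -1.3 kcal/mol to -0.8 kcal/mol covers eight of ten steps; this step belongs to those counted and lies within that span. Where a further step of this class comes in, the barrier in the SMD model of acetonitrile is estimated as the one in the conductor-like model of acetonitrile less 1.1 kcal/mol; that estimate has a margin of 0.3 kcal/mol (so far does the span reach from its median); the margin takes up the spread of the shift: how near a continuum model comes to a real solvent is another matter. Taking this step as the case, 15.6 kcal/mol less 1.1 kcal/mol is 14.5 kcal/mol, and the calculation in the SMD model of acetonitrile has 14.4 kcal/mol, a distance of 0.1 kcal/mol, inside the margin; with nothing taken off the gap would be 1.2 kcal/mol. On the same geometries the more reliable ωB97M-V/def2-TZVP puts this step's gas-phase barrier 7.6 kcal/mol higher than B3LYP-D3(BJ)/def2-SVP does.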